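One bond forms and two break in `COC(OC)[C:4]1([C:6](=[O:3])[N-:1][O:7][C:5](C)=O)CC1>>COC(OC)[C:4]1([N:1]=[C:6]=[O:3])CC1.C[C:5](=O)[O-:7]`: C4-N1 forms, C4-C6 breaks and N1-O7 breaks.

As drawn, from left to right, this step is a Lossen rearrangement of an O-acyl hydroxamate anion to an isocyanate and a carboxylate ion.

What sits around these bonds? The drawn reactant holds a three-membered carbon ring. C4 is the ring carbon that bears a further carbon with two methoxy groups. C6 carries the carbonyl oxygen O3, N1 carries the formal negative charge, and O7 links N1 to the acetyl carbon C5.

A drawing settles nothing about timing, so each point has to be checked. Does N1-O7 go before C4 moves across to N1, or do all three bonds change in concert? Does an intermediate lie on the way? The path has a single stage. The saddle point carries a single imaginary frequency of 510i cm-1. How much of that mode lies in the bond to the departing oxygen? Of the stretching of the three forming and breaking bonds in the imaginary mode, N1-O7 makes up 49%.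

What does the optimised structure look like at that point? It has 1.97 Å for C4-N1 and 1.68 Å for C4-C6 and 2.15 Å for N1-O7 at the transition state. For comparison, the path opens with a C4-C6 distance of 1.53 Å at the reactant end of the path and an N1-O7 distance of 1.45 Å.

Distances alone leave the progress of each bond open, and a second measure is needed. Here, by bond order is meant the Wiberg bond order in the IAO basis, by charge the IAO charge, at B3LYP-D3(BJ)/ma-def2-SVP (with p functions on hydrogen). N1-O7 has made 73% of its change in bond order at the transition state, while C4-N1 has made 32% of its change in bond order and C4-C6 has made 37% of its change in bond order. What of the sequence along the path? Along the path N1-O7 changes before C4-N1, and along the path N1-O7 changes before C4-C6. And the two bonds at C4? Along the path C4-C6 and C4-N1 change together. Of the two bonds that break, the bond order of C4-C6 at the transition state, 0.60, is larger than that of N1-O7, 0.25. The two bonds that remain at C6 show a C6-N1 bond order of 1.69 at the transition state and a C6-O3 bond order of 1.59.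

Where does this structure lie between the two ends? The saddle point is central, and the three forming and breaking bonds have made 47% of their change in bond order on average at the transition state.

Which atom takes up the negative charge as N1-O7 parts? The path starts from O7 with a charge of -0.28 e at the reactant end of the path and N1 with a charge of -0.40 e. The saddle point has O7 with a charge of -0.59 e at the transition state and N1 with a charge of -0.29 e.

Only now comes the cost, and that needs a convention. Here, unless the sentence names something else, read every energy as electronic energy at ωB97M-V/def2-TZVP on geometries from B3LYP-D3(BJ)/ma-def2-SVP (with p functions on hydrogen) in a conductor-like polarizable continuum model of water and every barrier as measured from the minimum at the reactant end of the path; the geometries were optimised in that medium too. How high is the barrier, and how much does the answer depend on the functional? In the calculation, the barrier in electronic energy above the minimum at the reactant end of the path in a conductor-like polarizable continuum model of water, always with the saddle point and the minima on both sides as optimised at B3LYP-D3(BJ)/ma-def2-SVP (with p functions on hydrogen), comes to 27.2 kcal/mol at B3LYP-D3(BJ)/ma-def2-SVP (with p functions on hydrogen), 24.7 kcal/mol at B3LYP-D3(BJ)/def2-TZVP, 32.1 kcal/mol at M06-2X/def2-TZVP, 29.9 kcal/mol at ωB97X-D/def2-TZVP and 30.8 kcal/mol at ωB97M-V/def2-TZVP.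

What part does the continuum play? Going from the gas phase to a conductor-like polarizable continuum model of water at B3LYP-D3(BJ)/ma-def2-SVP (with p functions on hydrogen), both on the geometries optimised in a conductor-like polarizable continuum model of water, in electronic energy, lowers the barrier, counted from the minimum at the reactant end of the path, by 3.7 kcal/mol.

Where does the step end? The calculation arrives at a reaction energy of -30.7 kcal/mol between the minima at the two ends of the path, in electronic energy at ωB97M-V/def2-TZVP//B3LYP-D3(BJ)/ma-def2-SVP (with p functions on hydrogen) in a conductor-like polarizable continuum model of water.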